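`CS(=O)(=O)[N:6]=[N+:2]=[N-:4].C[C:7](C1CC1)=[CH2:9]`

Two new bonds have to be made here, N6-C7 and N4-C9, as you can read from `CS(=O)(=O)[N:6]=[N+:2]=[N-:4].C[C:7](C1CC1)=[CH2:9]>>CS(=O)(=O)[N:6]1[N:2]=[N:4][CH2:9][C@@:7]1(C)C1CC1`. Alongside them, N6-N2 drops to a single bond, and C7-C9 drops to a single bond too. As drawn, from left to right, this step is a 1,3-dipolar cycloaddition of an azide to an alkene. To keep the names straight, partner A is `CS(=O)(=O)[N:6]=[N+:2]=[N-:4]`, which bears N2, N4 and N6, and partner B is `[CH2:9]=[C:7](C)C1CC1`, which bears C7 and C9.

What sits on the reacting atoms? N6 carries a sulfur with two oxygens and a methyl group, and N2 stands between N6 and N4. C7 carries a methyl group and a three-membered carbon ring, while C9 is a methylene end. So you have two questions to settle: does anything form on the way to the product, and how far have the new bonds come at the transition state?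

Take the path. Along the path the bonds change in one stage. How long are the new bonds at the saddle point? The optimised structure has lengths of 2.27 Å for N6-C7 and 2.14 Å for N4-C9 at the transition state. Now compare N6-C7 at 1.50 Å at the product end of the path and N4-C9 at 1.47 Å.

How far has each bond come? Here the charges are IAO charges and the bond orders are of Wiberg's kind, in the IAO basis, at B3LYP-D3(BJ)/def2-SVP. At the saddle point you meet N6-C7 with a bond order of 0.21 at the transition state and N4-C9 with a bond order of 0.37. And the bonds already present in each partner? There you find N6-N2 with a bond order of 1.36, C7-C9 with a bond order of 1.52 and N2-N4 with a bond order of 2.11. Put as progress, N6-C7 has covered 23% of the way to its product bond order, and N4-C9 has covered 37% of the way to its product bond order. On average the two forming bonds stand at 30% of their change in bond order, and this is an early transition state.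

Which partner gives electrons? Compare the frontier orbitals: the gap from the HOMO of partner B to the LUMO of partner A at B3LYP-D3(BJ)/def2-SVP, 4.5 eV, is smaller than the gap from the HOMO of partner A to the LUMO of partner B at B3LYP-D3(BJ)/def2-SVP, 8.6 eV.

Now the energies: unless something else is named, barriers are counted from the separated molecules and given in electronic energy, in the gas phase, at ωB97M-V/def2-TZVP//B3LYP-D3(BJ)/def2-SVP. How high is the barrier? The calculation gives a barrier of 16.7 kcal/mol at ωB97M-V/def2-TZVP//B3LYP-D3(BJ)/def2-SVP in the gas phase, in electronic energy, above the separated molecules. What does it cost to bend each partner into shape? In the computed breakdown, the 26.3 kcal/mol of electronic energy to distort partner A, the 6.1 kcal/mol of electronic energy to distort partner B and the electronic interaction energy of -23.3 kcal/mol between them add up to the barrier of 9.1 kcal/mol in electronic energy above the separated molecules at B3LYP-D3(BJ)/def2-SVP in the gas phase. And where does the step end? It ends with a -31.0 kcal/mol reaction energy at ωB97M-V/def2-TZVP//B3LYP-D3(BJ)/def2-SVP in the gas phase, in electronic energy, between the separate, relaxed molecules of the two sides.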